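Let us put the drawing on the board: `O=C(C(F)(F)F)[C:2]#[N+:5][S-:9].C/[CH:8]=[N:3]/C>>C[C@H:8]1[S:9][N:5]=[C:2](C(=O)C(F)(F)F)[N:3]1C`. We start with what sits on the reacting atoms. C2 carries a carbonyl group, which bears the trifluoromethyl group, and C2 is triply bonded to N5, which is bonded in turn to S9. In the other molecule, N3 and C8 are joined by a double bond; N3 carries a methyl group, and C8 carries a methyl group and a hydrogen.

The step drawn here, read from left to right, is a 1,3-dipolar cycloaddition of a nitrile sulfide to an imine. Partner A is `O=C([C:2]#[N+:5][S-:9])C(F)(F)F`, which bears C2, N5 and S9, and partner B is `C/[CH:8]=[N:3]/C`, which bears N3 and C8.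

The new bonds are C2-N3 and S9-C8. The ring in the drawn product has five atoms: C2, N3, C8, S9 and N5. C2-N5 is drawn triple on the left and double on the right, and N3-C8 drops to a single bond.

What do these atoms look like at the saddle point? The optimised structure has a single imaginary frequency of 216i cm-1 and lengths of 2.02 Å for C2-N3 and 3.29 Å for S9-C8 at the transition state. At the other end of the path we find C2-N3 at 1.39 Å at the product end of the path and S9-C8 at 1.87 Å.

We need a common measure here: charges are IAO charges and bond orders are Wiberg bond orders in the IAO basis, at B3LYP-D3(BJ)/def2-SVP. How far has each new bond come? C2-N3 stands at 29% of its change in bond order at the transition state, and S9-C8 stands at 7% of its change in bond order. At the transition state, C2-N3 is further along than S9-C8. And where between the two ends of the path does the saddle point lie? The transition state is early.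

Now we turn to energies, with one convention: unless something else is named, an energy here is an electronic energy at ωB97M-V/def2-TZVP on geometries from B3LYP-D3(BJ)/def2-SVP in the gas phase, and a barrier is counted from the complex of the two partners. Which way do electrons pass between the partners? We set the frontier orbitals side by side: the gap from the HOMO of partner A to the LUMO of partner B at B3LYP-D3(BJ)/def2-SVP, 7.3 eV, is larger than the gap from the HOMO of partner B to the LUMO of partner A at B3LYP-D3(BJ)/def2-SVP, 3.1 eV. On N3, the calculation has -0.26 e on N3 at the reactant end of the path, then -0.19 e on N3 at the transition state.

What does it cost to bend each partner into shape? The electronic distortion energy of partner B at B3LYP-D3(BJ)/def2-SVP in the gas phase, 0.9 kcal/mol, is smaller than that of partner A, 11.9 kcal/mol. Between the two bent partners we have an electronic interaction energy of -18.6 kcal/mol between the two distorted partners at the transition state at B3LYP-D3(BJ)/def2-SVP in the gas phase.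

How high is the climb? The calculation gives a 9.6 kcal/mol barrier in electronic energy above the complex of the two partners at ωB97M-V/def2-TZVP//B3LYP-D3(BJ)/def2-SVP in the gas phase. And where does the step end? The computed path closes with a reaction energy in electronic energy between the minima at the two ends of the path at ωB97M-V/def2-TZVP//B3LYP-D3(BJ)/def2-SVP in the gas phase that comes to -38.1 kcal/mol.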